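Let us start with what is drawn on the board, `Clc1ccc([C@@H:4]([CH2:7][CH:3]=[CH2:1])[CH:2]=[CH2:8])cc1`. C4 carries the chlorophenyl ring, a hydrogen, the methylene C7 and the vinyl group that begins at C2. From C7 the chain runs on to C3 and the terminal C1; the other terminus is C8. To reach `Clc1ccc(/[CH:4]=[CH:2]/[CH2:8][CH2:1][CH:3]=[CH2:7])cc1`, C1-C8 forms and C7-C4 breaks. C4-C2 rises to a double bond and so does C3-C7, while C1-C3 drops to a single bond and C2-C8 drops to a single bond. The reacting atoms form a ring of six at the transition state, and its shape is a boat.

What would one say from the structures alone? The forecaster reasoned that C4 would take on allylic radical character at the transition state, and that the aryl ring would spread it out and ease the breaking of the sigma bond. The forecaster thought the boat arrangement should cost extra over a chair, and it reasoned that the aryl group would not relieve that penalty. For the reaction energy, the forecaster argued that the product should profit from the aryl ring conjugated with the new double bond and from a disubstituted trans alkene in place of a monosubstituted one. The forecaster judged that the remaining terminal alkene would limit the gain.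

Now we need a convention: the level is ωB97M-V/def2-TZVP//B3LYP-D3(BJ)/def2-SVP in the gas phase and the energies are given in electronic energy, unless something else is named; a barrier is counted from the reactant at its lowest located minimum. For this saddle point the calculation gives a barrier of 43.9 kcal/mol in electronic energy above the reactant at its lowest located minimum at ωB97M-V/def2-TZVP//B3LYP-D3(BJ)/def2-SVP in the gas phase. On the height of the climb, the blind forecast of 39.0 kcal/mol for the barrier in electronic energy above the reactant at its lowest located minimum at ωB97M-V/def2-TZVP//B3LYP-D3(BJ)/def2-SVP in the gas phase lies 4.9 kcal/mol under the calculated value. The two sides are separated by a reaction energy of -3.3 kcal/mol in electronic energy between the separate, relaxed molecules of the two sides at ωB97M-V/def2-TZVP//B3LYP-D3(BJ)/def2-SVP in the gas phase. The blind forecast of -5.0 kcal/mol for the reaction energy in electronic energy between the separate, relaxed molecules of the two sides at ωB97M-V/def2-TZVP//B3LYP-D3(BJ)/def2-SVP in the gas phase lies 1.7 kcal/mol under the calculated value and counts as a hit.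

Next we walk through the kinds of energy. With the vibrational ground level included, we have a barrier of 42.6 kcal/mol in electronic energy with zero-point energy above the reactant at its lowest located minimum at ωB97M-V/def2-TZVP//B3LYP-D3(BJ)/def2-SVP in the gas phase. The enthalpy of activation is the difference in enthalpy between the transition state and the reactant, thermal contributions included. Here it appears as a barrier of 42.1 kcal/mol in enthalpy above the reactant at its lowest located minimum at ωB97M-V/def2-TZVP//B3LYP-D3(BJ)/def2-SVP in the gas phase. The next column on the board holds a barrier of 43.8 kcal/mol in free energy (harmonic, 1 atm) above the reactant at its lowest located minimum at ωB97M-V/def2-TZVP//B3LYP-D3(BJ)/def2-SVP in the gas phase. Treating the soft vibrations differently leaves us with a barrier of 43.4 kcal/mol in free energy (low modes after Grimme, 1 atm) above the reactant at its lowest located minimum at ωB97M-V/def2-TZVP//B3LYP-D3(BJ)/def2-SVP in the gas phase, and the other standard state with a barrier of 43.4 kcal/mol in free energy (low modes after Grimme, 1 M) above the reactant at its lowest located minimum at ωB97M-V/def2-TZVP//B3LYP-D3(BJ)/def2-SVP in the gas phase.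

Then the level of theory: on the geometries optimised at B3LYP-D3(BJ)/def2-SVP, the saddle point's and those of the minima on both sides, the barrier in electronic energy above the reactant at its lowest located minimum in the gas phase comes to 34.3 kcal/mol at B3LYP-D3(BJ)/def2-SVP, 36.4 kcal/mol at B3LYP/6-31G(d), 41.3 kcal/mol at M06-2X/6-311+G(d,p), 41.3 kcal/mol at M06-2X/6-31G(d) and 43.9 kcal/mol at ωB97M-V/def2-TZVP. As for the shifts, set against B3LYP-D3(BJ)/def2-SVP, B3LYP/6-31G(d)//B3LYP-D3(BJ)/def2-SVP raises the barrier, counted from the reactant at its lowest located minimum, by 2.1 kcal/mol, both in electronic energy in the gas phase. Likewise, set against B3LYP-D3(BJ)/def2-SVP, M06-2X/6-311+G(d,p)//B3LYP-D3(BJ)/def2-SVP raises the barrier, counted from the reactant at its lowest located minimum, by 6.9 kcal/mol, both in electronic energy in the gas phase.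

Finally the medium. For the polar case, going from the gas phase to the SMD (solvation model based on density) continuum model of acetonitrile at B3LYP-D3(BJ)/def2-SVP, in electronic energy, moves the barrier, counted from the reactant at its lowest located minimum, by 0.5 kcal/mol, which counts as about the same. For the aromatic solvent, going from the gas phase to the SMD (solvation model based on density) continuum model of toluene at B3LYP-D3(BJ)/def2-SVP, in electronic energy, moves the barrier, counted from the reactant at its lowest located minimum, by 0.4 kcal/mol, which counts as about the same.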